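`Clc1ccc([N:3]=[N+:9]=[N-:4])cc1.C/[CH:7]=[CH:8]\C=O`

Look at the ring of five reacting atoms: N3, N9, N4, C8 and C7. Here is the step as drawn, and you can trace each of those atoms through it: `Clc1ccc([N:3]=[N+:9]=[N-:4])cc1.C/[CH:7]=[CH:8]\C=O>>C[C@H:7]1[N:3](c2ccc(Cl)cc2)[N:9]=[N:4][C@H:8]1C=O`. The step drawn here, read from left to right, is a 1,3-dipolar cycloaddition of an azide to an alkene. To keep the two molecules apart, partner A is `[N-:4]=[N+:9]=[N:3]c1ccc(Cl)cc1`, which bears N3, N4 and N9, and partner B is `C/[CH:7]=[CH:8]\C=O`, which bears C7 and C8.

What has to happen in the ring? Two bonds form, N3-C7 and N4-C8, and they close it. C7-C8 drops to a single bond, and so does N3-N9. Now check what stands on the reacting atoms: N3 carries the chlorophenyl ring, C7 a methyl group and C8 the carbonyl group. So you have two open questions. Do the two new bonds come on at the same pace? And what does the step cost?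

Go to the saddle point. The optimised structure has N3-C7 at 2.07 Å and N4-C8 at 2.18 Å at the transition state. At the other end of the path you find N3-C7 measuring 1.48 Å at the product end of the path and N4-C8 measuring 1.48 Å. Lengths alone leave you short of a yardstick, and for that, the charges are IAO charges and the bond orders are of Wiberg's kind, in the IAO basis, at B3LYP-D3(BJ)/def2-SVP. How far has each new bond come? N3-C7 stands at 39% of its change in bond order at the transition state, and N4-C8 stands at 35% of its change in bond order. N3-C7 and N4-C8 are about equally far along at the transition state. And the bonds already present in the ring? In the same structure you read N3-N9 with a bond order of 1.37 at the transition state, C7-C8 with a bond order of 1.42 and N4-N9 with a bond order of 2.11. Where on the path are you, then? The path has a single stage, and this is an early transition state.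

Which pair of frontier orbitals lies closer in energy? The gap from the HOMO of partner A to the LUMO of partner B at B3LYP-D3(BJ)/def2-SVP, 4.5 eV, is smaller than the gap from the HOMO of partner B to the LUMO of partner A at B3LYP-D3(BJ)/def2-SVP, 5.6 eV.

Now the energies: the level is ωB97M-V/def2-TZVP//B3LYP-D3(BJ)/def2-SVP in the gas phase, the energies are given in electronic energy and a barrier is counted from the complex of the two partners, unless something else is named. What does it cost to bend each partner into shape? The electronic distortion energy of partner B at B3LYP-D3(BJ)/def2-SVP in the gas phase, 7.8 kcal/mol, is smaller than that of partner A, 21.4 kcal/mol. Once bent, the two partners meet with an electronic interaction energy of -18.0 kcal/mol between the two distorted partners at the transition state at B3LYP-D3(BJ)/def2-SVP in the gas phase. How high is the climb, then? The calculation gives a 22.6 kcal/mol barrier at ωB97M-V/def2-TZVP//B3LYP-D3(BJ)/def2-SVP in the gas phase, in electronic energy, above the complex of the two partners. And where does the step end? It ends with a -21.7 kcal/mol reaction energy at ωB97M-V/def2-TZVP//B3LYP-D3(BJ)/def2-SVP in the gas phase, in electronic energy, between the minima at the two ends of the path.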